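The reaction `C/[N+:4]([O-:2])=[CH:1]/c1cccs1.C[C:6]#[CH:5]>>C[N:4]1[O:2][C:6](C)=[CH:5][C@@H:1]1c1cccs1` has to make two bonds, C1-C5 and O2-C6, and the drawing shows none broken outright: C1-N4 drops to a single bond, and C5-C6 goes from a triple to a double bond. As drawn, from left to right, this step is a 1,3-dipolar cycloaddition of a nitrone to an alkyne.

Take the partners in turn. In `C/[N+:4]([O-:2])=[CH:1]/c1cccs1` the carbon C1 carries one hydrogen and a thiophene ring and is double-bonded to N4; N4 also carries a methyl group and O2, with the formal charges drawn as plus on N4 and minus on O2. In `C[C:6]#[CH:5]` the triple bond runs between C5, the terminal carbon with its hydrogen, and C6, which carries the second methyl group. O2 has to join C6, and C1 has to join C5. The drawn product `C[N:4]1[O:2][C:6](C)=[CH:5][C@@H:1]1c1cccs1` holds a ring of five atoms in the order N4, O2, C6, C5, C1, with the formal charges gone and C5-C6 as the double bond of that ring. N4-O2 is drawn single on both sides of the arrow. Every group present at the start stays where it is drawn: N4 keeps its methyl group, C1 its thiophene ring and its hydrogen, C5 its hydrogen, C6 its methyl group. In the product C1 is a stereocentre, bearing hydrogen, the thiophene ring, C5 and N4.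

The structures alone leave the energies along the way open, and the path has to be followed from the reactant end.

Here the level is B3LYP-D3(BJ)/def2-SVP in the gas phase, energies are told in electronic energy and a barrier is measured from the complex of the two partners, save where something else is named, and by bond order is meant the Wiberg bond order in the IAO basis.

Look at C1 and C5, and at O2 and C6: at 26% of the stretch of the path in which the bonds change, the electronic energy at B3LYP-D3(BJ)/def2-SVP in the gas phase is 18.8 kcal/mol above the complex of the two partners, with C1-C5 at 2.32 Å (bond order 0.19), O2-C6 at 2.24 Å (0.18).

Where does the transition state lie? The transition state lies at 40% of the stretch of the path in which the bonds change.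

How high does it stand? The climb comes out as a barrier of 21.4 kcal/mol above the complex of the two partners, in electronic energy at B3LYP-D3(BJ)/def2-SVP in the gas phase. Beside that stands a barrier of 23.0 kcal/mol above the complex of the two partners, in electronic energy at ωB97M-V/def2-TZVP//B3LYP-D3(BJ)/def2-SVP in the gas phase.

How far have the two forming bonds come at that point? The two forming bonds have made 34% of their change in bond order at the transition state, on average: by that measure (under 40% early, over 60% late) it is early; where it lies on the way, in per cent of the stretch, is another measure. Along the path the bonds change in one stage.

Look again at C1-C5 and O2-C6: at 49% of the stretch of the path in which the bonds change, the electronic energy at B3LYP-D3(BJ)/def2-SVP in the gas phase is 20.0 kcal/mol above the complex of the two partners, with C1-C5 at 2.05 Å (bond order 0.50), O2-C6 at 2.01 Å (0.44).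

The path goes on beyond the point at 49% of that stretch: the energy there is still 53.3 kcal/mol above the minimum at the product end of the path. The calculation gives a -33.3 kcal/mol reaction energy between the minima at the two ends of the path, in electronic energy at B3LYP-D3(BJ)/def2-SVP in the gas phase.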